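`N[c:1]1[cH:3][n:4][nH][c:5]1N`

Which bonds are made and broken among C5, N4, C1 and C3 in `N[c:1]1[cH:3][n:4][nH][c:5]1N>>N[C:1]1=[CH:3][N:4]2N[C:5]21N`? Sorted by what happens to the bonds, this step stands with steps that start from one molecule, from two public data sets, recomputed alike, in which likewise a carbon-nitrogen bond forms, an aromatic carbon-carbon bond becomes a double bond, an aromatic carbon-carbon bond becomes a single bond, two aromatic carbon-nitrogen bonds become single bonds and an aromatic nitrogen-nitrogen bond becomes a single bond. In the steps of one class the same bonds change and the same ones share an atom; the members have at most 10 non-hydrogen atoms.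

What is the reactant? It is a pyrazole: a five-membered aromatic ring that runs C1, C3, N4, a further nitrogen carrying hydrogen, then C5, and closes back to C1. C1 and C5 are neighbours, and each bears an amino group. C3 bears hydrogen, and N4 bears none.

What changes between the labelled atoms? C5 and N4 are both bonded to the nitrogen that carries hydrogen, and a new bond, C5-N4, forms directly between them. C5-C1 drops to a single bond. C3-N4 drops to a single bond. C1-C3 rises to a double bond.

What is new in the product? It has two rings that share C5-N4: a three-membered ring of C5, N4 and the nitrogen carrying hydrogen, and a four-membered ring of C5, N4, C3 and C1. C5 now bears four non-hydrogen neighbours: its amino group, C1, N4 and the ring nitrogen. N4 now bears three ring bonds, and C1 and C3 are the two ends of the new double bond.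

Both barriers are electronic energies in the gas phase, counted from the minimum at the reactant end of the path, on geometries from B3LYP-D3(BJ)/def2-SVP.

-1.4 kcal/mol: by so much this step's barrier moves from M06-2X/def2-TZVP, 91.6 kcal/mol, to ωB97M-V/def2-TZVP, 90.2 kcal/mol. For that change the class's median is -2.1 kcal/mol over 55 steps computed alike; eight of ten lie between -2.4 kcal/mol and -1.7 kcal/mol; this step lies over the upper end of that span. The barrier at ωB97M-V/def2-TZVP of a next step computed alike is estimated by its barrier at M06-2X/def2-TZVP with the class's median added, give or take 0.4 kcal/mol: of the steps counted, eight of ten or more bear that out. If nothing is added, this step's barrier at M06-2X/def2-TZVP is 1.4 kcal/mol off the one at ωB97M-V/def2-TZVP; once the median is added the distance is 0.7 kcal/mol (the sum: 89.5 kcal/mol): outside the allowance. The 55 steps counted include this step.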